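`CO[C:5](=[CH2:7])[O:2][CH2:1][C:6](C(=O)N(C)C)=[CH2:8]>>CO[C:5]([CH2:7][CH2:8][C:6](C(=O)N(C)C)=[CH2:1])=[O:2]`

`CO[C:5](=[CH2:7])[O:2][CH2:1][C:6](C(C)(C)C)=[CH2:8]>>CO[C:5]([CH2:7][CH2:8][C:6](C(C)(C)C)=[CH2:1])=[O:2]`

The two reactions shown share their class: either one, taken from left to right as drawn, is a Claisen-type [3,3]-sigmatropic rearrangement of an allyl vinyl or allyl aryl ether, sulfide or amine.

The single change between the two structures is the group on C6: a dimethylcarbamoyl group in the dimethylcarbamoyl member, a tert-butyl group in the tert-butyl member. On the left-hand side, each member is an open-chain allyl vinyl ether. There, O2 links C1 to C5, and C5 also bears a methoxy group and a double bond to the methylene carbon C7. C1 is a methylene carbon bonded to C6, and C6 carries a double bond to the methylene carbon C8. On the right-hand side, each member is a methyl ester. C5 is now the ester carbon, with O2 as its carbonyl oxygen, and it starts a carbon chain of C5, C7, C8 and C6, in which C7 and C8 are methylene carbons. C1 is a terminal methylene carbon on C6. In both reactions, the right-hand side has a new bond, C7-C8, and the O2-C1 bond is lost. C5-O2 rises to a double bond, as does C1-C6; C7-C5 drops to a single bond, as does C6-C8. On each side, the changed group stands directly on C6, one of the atoms whose bonds change.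

Two reaction energies within 1.0 kcal/mol of each other are too close to call; otherwise the more negative one is named as the lower; for both members the reaction energy is taken between the reactant and the product, each at its lowest located minimum, right-hand side less left-hand side; the same structures, those optimised in the gas phase, are used in both media; the reaction energies compared are electronic ones, from the single level B3LYP-D3(BJ)/def2-SVP. In the gas phase the dimethylcarbamoyl member shows a reaction energy of -38.2 kcal/mol, the tert-butyl member one of -34.5 kcal/mol; the dimethylcarbamoyl member's reaction energy is the lower of the two, by 3.7 kcal/mol. In a conductor-like polarizable continuum model of toluene the reaction energy of the dimethylcarbamoyl member is -38.1 kcal/mol and that of the tert-butyl member -34.9 kcal/mol, so that the dimethylcarbamoyl member lies 3.2 kcal/mol lower. The tert-butyl member's reaction energy less the dimethylcarbamoyl member's equals the energy of an exchange on paper, in which the tert-butyl member's reaction runs forwards and the dimethylcarbamoyl member's backwards. As the medium changes, the dimethylcarbamoyl member's reaction energy shifts by +0.1 kcal/mol, the tert-butyl member's by -0.4 kcal/mol; the difference reads +3.7 kcal/mol in the gas phase and +3.2 kcal/mol in the conductor-like model of toluene and so changes by 0.5 kcal/mol. For 1,477 pairs from 1,515 reactions of the class, the median sizes are 0.6 kcal/mol for the shift of a reaction energy and 0.3 kcal/mol for the change of a difference; in eight pairs out of ten the change stays at 0.6 kcal/mol or less; 1,083 pairs can be ranked in the gas phase, and in the conductor-like model of toluene the ranking is unchanged in 1,015, reversed in none and lost, as too close, in 68; this pair was itself counted. Given a further pair from this class, take the difference in the conductor-like model of toluene to be its value in the gas phase: within 0.6 kcal/mol of that value eight times out of ten; the lower member stays the lower in 1,015 of 1,083 pairs that can be ranked; for a single reaction energy the median shift is 0.6 kcal/mol, two times the difference's 0.3 kcal/mol or more; what is measured is the change of medium, not the error of the continuum model. Carried over unchanged, this pair's difference would be off by 0.5 kcal/mol, within the 0.6 kcal/mol allowed; the ranking is the same both times: the dimethylcarbamoyl member lies lower in the gas phase and in the conductor-like model of toluene.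

How often such an estimate holds was counted on some computed cases of the class; for further cases it may hold less often.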